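`CCO[c:2]1nc[cH:9][n:3][n:1]1.Fc1ccccc1[C:5]#[CH:6]`

An ethoxy group sits on C2 of the triazine `CCO[c:2]1nc[cH:9][n:3][n:1]1`, and C9 carries a hydrogen. In the alkyne `Fc1ccccc1[C:5]#[CH:6]`, C5 carries an ortho-fluorophenyl group and C6 carries a hydrogen. The step as drawn is `CCO[c:2]1nc[cH:9][n:3][n:1]1.Fc1ccccc1[C:5]#[CH:6]>>CCO[c:2]1nc[cH:9][cH:6][c:5]1-c1ccccc1F.[N:3]#[N:1]`.

As drawn, from left to right, this step is a Diels-Alder reaction of a triazine or pyridazine with an alkyne in which dinitrogen leaves in the same kinetic step. From the saddle point the path followed at this level leads down to the aromatic ring and dinitrogen and passes the bicyclic adduct's geometry without stopping at a minimum.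

How are the atoms of the triazine arranged? Its ring has six atoms, three of them nitrogen. N1 is bonded to C2, N3 is bonded to C9, and N1 and N3 are bonded to each other. On the other side of the ring, the third nitrogen is bonded to C2, and a carbon with its hydrogen is bonded to C9. C2 and C9 stand opposite each other across the ring.

Which bonds form? Two bonds form, C2-C5 and C9-C6. The alkyne carbon with the aryl group joins the ring carbon with the ethoxy group, and the alkyne carbon with the hydrogen joins the ring carbon with the hydrogen.

Which bonds break? C2-N1 and N3-C9 break. N1 and N3 leave the ring as `[N:3]#[N:1]`, and the N1-N3 bond rises to a triple bond.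

What is new in `CCO[c:2]1nc[cH:9][cH:6][c:5]1-c1ccccc1F`? It has a pyridine ring, and the former triple bond C5-C6 is now one of its ring bonds. C5 bears the aryl group as a ring substituent.

Gas phase, electronic energies, barriers from the separated molecules; the geometries come from B3LYP-D3(BJ)/def2-SVP.

From B3LYP/def2-SVP to B3LYP-D3(BJ)/def2-SVP this step's barrier goes from 29.5 kcal/mol to 17.6 kcal/mol: by -11.9 kcal/mol. In its class 296 steps are computed alike, median move -10.0 kcal/mol; the middle eight tenths reach from -11.9 kcal/mol to -8.5 kcal/mol: this step lies at the lower edge of that span. Take what B3LYP/def2-SVP gives for the barrier of a next step computed alike, add the class's median, and the result estimates the B3LYP-D3(BJ)/def2-SVP barrier within an allowance of 1.9 kcal/mol: for eight of ten or more of the counted steps the allowance was enough. Before anything is added, this step's two barriers stand 11.9 kcal/mol apart; the median puts the sum at 19.5 kcal/mol, a distance of 1.9 kcal/mol: within the allowance. This step belongs to the 296 steps counted.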